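One bond to make, one to break: in `C/[N:3]=[CH:4]/[CH:1]=[C:8](/c1cccc(C#N)c1)[O:7][C:5](C)=O>>C[N:3](/[CH:4]=[CH:1]\[C:8](c1cccc(C#N)c1)=[O:7])[C:5](C)=O`, N3-C5 forms and O7-C5 breaks. The step drawn here, read from left to right, is a 1,5-shift of an acyl group from oxygen to nitrogen.

The reactant is an open chain with no formal charge on any atom. Read along it from the nitrogen end: N3 carries a methyl group and a double bond to C4, which makes it an imine nitrogen. C4 is a CH joined by a single bond to C1, also a CH, and C1 has a double bond to C8. C8 carries two groups, O7 and a benzene ring with a cyano group meta to the point of attachment. O7 is the single-bonded oxygen of an enol ester, and the acetyl group on it is the group that moves. C5 is the carbonyl carbon of that acetyl group, with a methyl group and a doubly bonded oxygen of its own. As drawn, O7 and C4 stand on the same side of the C1-C8 double bond.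

The acetyl group keeps its methyl group and its carbonyl oxygen, and C5 exchanges O7 for N3 as its partner. Along the chain, N3-C4 drops to a single bond, C4-C1 rises to a double bond, C1-C8 drops to a single bond and C8-O7 rises to a double bond. The benzene ring and its cyano group take part in none of these changes.

New in the product are an amide and a ketone: N3 now bears the methyl group, C4 and the acetyl group, and O7 is the carbonyl oxygen on C8. As drawn, N3 and C8 stand on the same side of the C4-C1 double bond.

Barriers from the reactant at its lowest located minimum, in electronic energy, in the gas phase, on geometries optimised at B3LYP-D3(BJ)/def2-SVP. +2.4 kcal/mol: by so much this step's barrier moves from B3LYP-D3(BJ)/def2-SVP, 7.4 kcal/mol, to B3LYP-D3(BJ)/def2-TZVP, 9.8 kcal/mol. That move has a median of +1.9 kcal/mol in its class (96 steps computed alike) and runs from +0.8 kcal/mol to +2.5 kcal/mol in eight of ten: this step lies inside that span. A next step of this class computed alike: its barrier at B3LYP-D3(BJ)/def2-SVP plus the class's median, give or take 1.1 kcal/mol, is what to expect at B3LYP-D3(BJ)/def2-TZVP: it held in eight of ten or more of these steps. For this step too the sum came within the allowance: 9.3 kcal/mol, 0.5 kcal/mol from its barrier at B3LYP-D3(BJ)/def2-TZVP; taken as it is, the barrier at B3LYP-D3(BJ)/def2-SVP misses that at B3LYP-D3(BJ)/def2-TZVP by 2.4 kcal/mol; this step is itself among the 96 steps counted.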